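What sits on the reacting atoms? In the reactant `[H]/N=[C:4](/[C:8](N)=[CH:1]\C)[CH:7](O)O`, C4 is the carbon of an imine group. It is bonded to C7, which bears two hydroxyl groups and one hydrogen, and to C8. C8 bears an amino group and is drawn with a double bond to C1. C1 bears a methyl group and one hydrogen.

Which bonds have to change to give the product `C[CH:1]([C:8](N)=[C:4]=N)[CH:7](O)O`? C7-C1 forms and C7-C4 breaks. The hydroxyl groups stay on C7, the amino group on C8 and the methyl group on C1. As drawn, C8-C1 drops to a single bond and C4-C8 rises to a double bond, which leaves C4 with two double bonds, one to nitrogen and one to C8. The four atoms C7, C4, C8 and C1 make up the ring of the transition state.

What would one expect from the structures alone? The forecaster reasoned that a shift of a carbon group across three atoms is disfavoured by symmetry, so that the transition state should be distorted, with both partial bonds to C7 expected to be long. It thought that the oxygen lone pairs on C7 could stabilise a partly detached carbon, and that the amino group on C8 should soften the cost of releasing C7 from C4. The forecaster judged the cumulated product to be the poorer side in energy, so the barrier was expected to be high. It also argued that the breaking bond should be stretched beyond what the forming bond has contracted, because the enamine side was thought to grip the migrating group weakly.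

How long are the two partial bonds? In the calculated geometry, C7-C4 at the transition state, 2.22 Å, is shorter than C7-C1, 2.32 Å. On the forming bond: the blind forecast of 2.15 Å for C7-C1 at the transition state is 0.17 Å shorter than the calculated value. On the breaking bond: the forecast of 2.25 Å for C7-C4 is 0.03 Å longer than the calculated value and counts as a hit.

How far has each bond changed? A word on terms comes in here: by bond order is meant the Wiberg bond order in the IAO basis, by charge the IAO charge, at B3LYP-D3(BJ)/def2-SVP on the data set's geometries. The calculation gives C7-C1 with a bond order of 0.36 at the transition state and C7-C4 with a bond order of 0.37. On each bond's share: C7-C1 stands at 37% of its change in bond order, and C7-C4 stands at 62% of its change in bond order. On the two compared: the blind forecast that C7-C4 would be further along than C7-C1 at the transition state has the numbers leaning in its favour: they put C7-C4 ahead, though not by enough on every measure for a firm call.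

What has become of the frame between C4 and C1? The calculation gives C4-C8 with a bond order of 1.39 at the transition state and C8-C1 with a bond order of 1.26.

Where does the saddle point stand between the two sides? By the calculation, on average the two forming and breaking bonds stand at 49% of their change in bond order, and the saddle point is central.

How high is the barrier? The convention for the energies: unless something else is named, an energy here is an electronic energy at B3LYP-D3/TZVP in the gas phase, and a barrier is counted from the reactant as the data set optimised it on its own. The RGD1 data set reports no path followed from this saddle point at a DFT level; it assigned the saddle point to this reaction with a trained classifier; the energies, at B3LYP-D3/TZVP, are the set's own, and the bond orders and charges are ours, at B3LYP-D3(BJ)/def2-SVP on the set's geometries. The calculation gives an 87.9 kcal/mol barrier in electronic energy at B3LYP-D3/TZVP in the gas phase (above the reactant as the data set optimised it on its own). On that height: the blind forecast of 46.0 kcal/mol for the barrier in electronic energy at B3LYP-D3/TZVP in the gas phase (above the reactant as the data set optimised it on its own) lies 41.9 kcal/mol under the calculated value.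

How do the two sides compare? The calculation gives a 13.3 kcal/mol reaction energy in electronic energy at B3LYP-D3/TZVP in the gas phase (between the molecules of the two sides, each as the data set optimised it on its own). For the way back it gives a reverse barrier in electronic energy at B3LYP-D3/TZVP in the gas phase (above the product as the data set optimised it on its own) that comes to 74.6 kcal/mol.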